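Question: how high is the barrier for the insertion of `C[C:3](C)=[NH+:5][C-:4](C)N` into a carbon-hydrogen bond of `C[CH3:1]`, and what does the transition state look like?

The forecaster pictured one cyclic event in which the two carbon ends of the dipole would play complementary parts. It reasoned that C3 would take H1 in the manner of a hydride, while C4 was expected to attack C1 with its lone pair. The forecaster thought that the alkane would offer no help, since its carbon-hydrogen bond should be strong and unpolarised. It reasoned that the two methyl groups on C3 would make that carbon a reluctant taker of hydride. The forecaster argued that the methyl and amino groups on C4 would get in the way of C1 and, mistakenly, that they would spread out the carbanion; neither group is a π acceptor, and it is the iminium unit that delocalises the charge. The barrier was therefore expected to be very high. On the geometry, the forecaster assumed that the hydrogen transfer would have to go a good way before the carbon-carbon bond could profit. H1 was expected to lie roughly midway between C1 and C3, and the C4-C1 contact should still be long. The forecaster judged that a reaction releasing energy would push the saddle point toward the reactants, and it concluded that the demanding hydrogen transfer would balance this to give a central transition state.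

Now the structures as drawn, and then the calculation. To fix the names, partner A is `C[C:3](C)=[NH+:5][C-:4](C)N`, which bears C3, C4 and N5, and partner B is `C[CH3:1]`, which bears C1 and H1. C4-C1 forms, C3-H1 forms and C1-H1 breaks. At the transition state the reacting atoms C3, N5, C4, C1 and H1 form a ring of five atoms. The optimised saddle point has C4-C1 at 2.61 Å at the transition state. The forecast of 2.25 Å for C4-C1 was 0.36 Å too short. The hydrogen on its way between the two carbons is found with C3-H1 at 1.42 Å and C1-H1 at 1.44 Å. On the bond to C3, the forecast of 1.35 Å for C3-H1 was 0.07 Å too short, which counts as a hit. The motion across the saddle point belongs to a single imaginary frequency of 1482i cm-1, and in it C3-H1 makes up 49% of the stretching of the three forming and breaking bonds in the imaginary mode.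

How far have the bonds come? As a convention, charges are IAO charges and bond orders are Wiberg bond orders in the IAO basis, at B3LYP-D3(BJ)/def2-SVP. In these terms C4-C1 has covered 23% of the way to its product bond order at the transition state, while C3-H1 has covered 50% of the way to its product bond order. For the breaking bond, C1-H1 has covered 51% of the way to its product bond order. Over the whole set, the three forming and breaking bonds have made 41% of their change in bond order on average. Regarding the place of the saddle point on the path: the blind forecast that the transition state would be central holds: the saddle point is central.

The energy remains. For what comes next, the level is ωB97M-V/def2-TZVP//B3LYP-D3(BJ)/def2-SVP in the gas phase and the energies are given in electronic energy, unless something else is named; a barrier is counted from the separated molecules. Splitting the climb into the parts of the two molecules, the 25.8 kcal/mol of electronic energy to distort partner A, the 31.2 kcal/mol of electronic energy to distort partner B and the electronic interaction energy of -30.4 kcal/mol between them add up to the barrier of 26.6 kcal/mol in electronic energy above the separated molecules at B3LYP-D3(BJ)/def2-SVP in the gas phase. The single-point calculation on the same geometry yields a 26.9 kcal/mol barrier in electronic energy above the separated molecules at ωB97M-V/def2-TZVP//B3LYP-D3(BJ)/def2-SVP in the gas phase. The blind forecast of 45.0 kcal/mol for the barrier in electronic energy above the separated molecules at ωB97M-V/def2-TZVP//B3LYP-D3(BJ)/def2-SVP in the gas phase was 18.1 kcal/mol too high.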